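Look at the drawn structures with me, and read only what stands there. Take `C=N[C:9](=C)[C:8](=[O:6])[N:1](C)C`. C9 is an alkene carbon that carries a terminal methylene partner. It is bonded to the carbonyl carbon C8, and C8 carries O6 and the amide nitrogen N1 with its two methyl groups. You have a chain C9, C8, N1, with the carbonyl carbon in the middle.

What does the reaction do to that chain? Here it is in full: `C=N[C:9](=C)[C:8](=[O:6])[N:1](C)C>>[O+:6]#[C-:8].C=N[C:9](=C)[N:1](C)C`. In the product the middle atom is gone from the chain. C8 and O6 stand apart as carbon monoxide, `[C-:8]#[O+:6]`, and N1 sits directly on C9 in `C=N[C:9](=C)[N:1](C)C`. Read the bonds off one by one. N1-C9 forms. C8-C9 breaks. N1-C8 breaks. The three atoms N1, C8 and C9 make a three-membered ring at the transition state, and O6 hangs on C8 outside that ring.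

Now, what differs from member to member? Only the remaining group on C9. In the methylideneamino member it is a nitrogen doubly bonded to a methylene group. In the cyano member, `C=[C:9](C#N)[C:8](=[O:6])[N:1](C)C`, it is a cyano group. In the ethynyl member, `C#C[C:9](=C)[C:8](=[O:6])[N:1](C)C`, it is a terminal alkyne. In the methyl member, `C=[C:9](C)[C:8](=[O:6])[N:1](C)C`, it is a saturated carbon. Where does that group sit? Directly on a reacting atom, on the very carbon that gives up its bond to C8 and takes up the bond to N1. You can group the four as drawn. Three of the groups bring a multiple bond next to the alkene, and the methyl group brings none. Three are attached to C9 through carbon, and the methylideneamino group is attached through nitrogen.

How high is the climb for such a step? A word on conventions comes before any energy: barriers are counted from the reactant as the data set optimised it on its own; unless something else is named they are given in electronic energy, in the gas phase, at B3LYP-D3/TZVP. The energies are the RGD1 data set's own, at B3LYP-D3/TZVP; the set assigned each saddle point to its reaction with a trained classifier and reports no path followed from any of them at a DFT level; bond orders and charges are ours, at B3LYP-D3(BJ)/def2-SVP on the data set's geometries.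

Set the members side by side as neighbours. For the pair that differs in the attaching atom, the computed result is that the barrier in electronic energy at B3LYP-D3/TZVP in the gas phase (above the reactant as the data set optimised it on its own) for the cyano member, 95.2 kcal/mol, is higher than that for the methylideneamino member, 92.2 kcal/mol. Go on to the two groups with a triple bond: the barrier in electronic energy at B3LYP-D3/TZVP in the gas phase (above the reactant as the data set optimised it on its own) for the cyano member, 95.2 kcal/mol, and that for the ethynyl member, 94.5 kcal/mol, are about the same. Over the whole set the calculation finds a range of 3.0 kcal/mol between the smallest and the largest value of the barrier in electronic energy at B3LYP-D3/TZVP in the gas phase (above the reactant as the data set optimised it on its own) in the series.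

Which other quantity changes from member to member? Take one at a time. Now the reaction energies. The methylideneamino member has a reaction energy for the methylideneamino member of 19.4 kcal/mol in electronic energy at B3LYP-D3/TZVP in the gas phase (between the molecules of the two sides, each as the data set optimised it on its own). For the next one the computed structures yield a reaction energy for the cyano member of 19.8 kcal/mol in electronic energy at B3LYP-D3/TZVP in the gas phase (between the molecules of the two sides, each as the data set optimised it on its own). Then comes a reaction energy for the ethynyl member of 20.6 kcal/mol in electronic energy at B3LYP-D3/TZVP in the gas phase (between the molecules of the two sides, each as the data set optimised it on its own). The saturated group goes with a reaction energy for the methyl member of 21.0 kcal/mol in electronic energy at B3LYP-D3/TZVP in the gas phase (between the molecules of the two sides, each as the data set optimised it on its own). Does the reaction energy go along with the barrier here? Among the four members, in two of the three pairs that differ in both, the lower barrier in electronic energy at B3LYP-D3/TZVP in the gas phase goes with the lower reaction energy, in the other one with the higher: the two do not go one way together; in one further pair the barrier differs though the reaction energy does not.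

Turn now to the three-membered ring itself. How long is the breaking carbon-carbon bond at the saddle point? Here are the four optimised structures, in rising order of the length of C8-C9 at the transition state: the cyano member, 1.80 Å, and the methyl member, 1.80 Å, about the same; the ethynyl member, 1.84 Å; the methylideneamino member, 1.97 Å. And the forming bond across the ring? For the group attached through nitrogen you find N1-C9 measuring 1.86 Å at the transition state of the methylideneamino member, and for the saturated group N1-C9 measuring 1.75 Å at the transition state of the methyl member.

A length says where the atoms stand; how much bonding has changed is a separate question. You need one definition here: by bond order is meant the Wiberg bond order in the IAO basis, at B3LYP-D3(BJ)/def2-SVP on the data set's geometries. How far has the carbon-carbon bond changed at the saddle point? Member by member, in rising order of the share of its change in bond order that C8-C9 has made at the transition state: the cyano member, 40%, and the methyl member, 41%, and the ethynyl member, 43%, about the same; the methylideneamino member, 55%. And the new bond from nitrogen to C9? Again for all four, in rising order of the share of its change in bond order that N1-C9 has made at the transition state: the methylideneamino member, 46%; the ethynyl member, 53%, and the cyano member, 55%, and the methyl member, 58%, about the same. What about the amide bond? In the member with the nitrogen-attached group, N1-C8 has made 32% of its change in bond order at the transition state of the methylideneamino member, and in the saturated one, N1-C8 has made 31% of its change in bond order at the transition state of the methyl member.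

One question remains: where does the saddle point stand between the two sides when the three bonds are averaged? For the nitrogen-attached group, the three forming and breaking bonds have made 44% of their change in bond order on average at the transition state of the methylideneamino member. On the set as a whole, the transition state is central in all four members.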